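I start with what is drawn. The difluoromethyl member is `Br[C:8]([CH:1]=[CH2:2])=[CH2:5].FC(F)C[CH:9]=[O:7]>>FC(F)C[C@H:9]1[CH2:5][C:8](Br)=[CH:1][CH2:2][O:7]1`. The diene is `[CH2:2]=[CH:1][C:8](=[CH2:5])Br`, with the bromine on C8. C5 and C2 are its two ends. C9 is the carbonyl carbon of the aldehyde, and O7 is its oxygen. In the benzyl member the aldehyde is `[O:7]=[CH:9]CCc1ccccc1` and the diene stays. Both aldehydes have a methylene on C9. The varied group hangs on that methylene, one carbon away from a reacting atom. That is the one change. C5-C9 and C2-O7 form, so a ring of six atoms closes. C8-C1 rises to a double bond, and C1-C2, C5-C8 and C9-O7 drop to single bonds.

Now, what does the change do? The forecaster reasoned that the two fluorines would pull electrons inductively through the chain. It reasoned that this would make C9 more electrophilic toward C5. The forecaster judged that the benzyl chain would act as an ordinary alkyl substituent. The forecaster expected the difluoromethyl aldehyde to have the smaller barrier. It also guessed a size for the gap, with the effect passing through one methylene.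

Unless something else is named, barriers are counted from the separated molecules and given in electronic energy, in the gas phase, at ωB97M-V/def2-TZVP//B3LYP-D3(BJ)/def2-SVP. The members are compared by their exo transition states, and the endo ones are left out. The blind forecast that the difluoromethyl member would have the lower barrier holds: the barrier in electronic energy above the separated molecules at ωB97M-V/def2-TZVP//B3LYP-D3(BJ)/def2-SVP in the gas phase for the difluoromethyl member, 23.5 kcal/mol, is lower than that for the benzyl member, 26.9 kcal/mol. The blind forecast of 1.5 kcal/mol for the gap by which the difluoromethyl member would lie below the other, both barriers taken in electronic energy above the separated molecules at ωB97M-V/def2-TZVP//B3LYP-D3(BJ)/def2-SVP in the gas phase, came out 1.9 kcal/mol too small, which counts as a hit.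

I write the difference down once for the pair: the barrier in electronic energy above the separated molecules at ωB97M-V/def2-TZVP//B3LYP-D3(BJ)/def2-SVP in the gas phase of the difluoromethyl member lies 3.4 kcal/mol below that of the benzyl member.

Next I go to the transition states. Bond orders are Wiberg bond orders in the IAO basis and charges are IAO charges, at B3LYP-D3(BJ)/def2-SVP. The varied group hangs closest to C9. The bond to ask about now is C5-C9, and I set it beside C2-O7. At the transition state of the difluoromethyl member, C5-C9 is further along than C2-O7.

I now put the two members side by side. The two members are about the same in the mean share of their change in bond order that the two forming bonds have made, the charge on C5, the charge on C2, the charge on C9 and the charge on O7, all at the transition state. Where on the path do they stand? The transition state is central in both members.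

How evenly do the two new bonds change in each member? The synchronicity at the transition state of the difluoromethyl member, 0.82, is smaller than that at the transition state of the benzyl member, 0.88.

Where does the step end? The reaction energy in electronic energy between the separate, relaxed molecules of the two sides at ωB97M-V/def2-TZVP//B3LYP-D3(BJ)/def2-SVP in the gas phase for the benzyl member, -30.0 kcal/mol, is higher than that for the difluoromethyl member, -31.5 kcal/mol.

One more pair of barriers remains to be read. The barrier in electronic energy above the separated molecules at B3LYP-D3(BJ)/def2-SVP in the gas phase for the benzyl member, 21.2 kcal/mol, is higher than that for the difluoromethyl member, 16.3 kcal/mol.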